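Two bonds have to change in `Fc1cccc(/[CH:7]=[CH:4]\[CH2:6][N:5]=[N+:8]=[N-:9])c1>>Fc1cccc([C@@H:7]([N:9]=[N+:8]=[N-:5])[CH:4]=[CH2:6])c1`: N9-C7 forms and N5-C6 breaks. The step drawn here, read from left to right, is a [3,3]-sigmatropic shift of an allylic azide (Winstein rearrangement). In the reactant `[N-:9]=[N+:8]=[N:5][CH2:6]/[CH:4]=[CH:7]\c1cccc(F)c1`, the methylene carbon C6 carries the azide group through N5, and the azide chain runs through the formally positive N8 to the formally negative terminal atom N9. C6 is joined to C4, which is double-bonded to C7; this double bond is drawn cis, with C6 and the aryl group on the same side. C7 bears one hydrogen and a phenyl ring whose fluorine stands meta to the point of attachment. In the product `[CH2:6]=[CH:4][C@H:7]([N:9]=[N+:8]=[N-:5])c1cccc(F)c1`, the new bond N9-C7 makes C7 a stereocentre carrying hydrogen, the aryl ring, the azide group and C4. C4-C7 drops to a single bond, and C6-C4 rises to a double bond, which leaves C6 as a terminal methylene. N5 is now the terminal nitrogen and bears the formal negative charge. The geometries come from B3LYP-D3(BJ)/def2-SVP; the barriers, electronic energies in the gas phase, count from the reactant at its lowest located minimum. This step's barrier reads 29.4 kcal/mol at B3LYP/def2-SVP and 26.6 kcal/mol at B3LYP-D3(BJ)/def2-SVP, a move by -2.8 kcal/mol. Of its class 71 steps are computed alike: for them that move has a median of -2.7 kcal/mol, and eight of ten lie between -3.1 kcal/mol and -2.0 kcal/mol: this step lies inside that span. For a next step of this class computed alike, add the class's median to its barrier at B3LYP/def2-SVP and allow 0.7 kcal/mol either way for the barrier at B3LYP-D3(BJ)/def2-SVP: in the class itself that held for eight of ten or more of the steps. If nothing is added, this step's barrier at B3LYP/def2-SVP is 2.8 kcal/mol off the one at B3LYP-D3(BJ)/def2-SVP; adding the median gives 26.7 kcal/mol and leaves 0.1 kcal/mol: within the allowance. This step is not among the 71 steps counted.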